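The forecaster could see the structures, the bonds that change, the level, the medium and the question asked; it could see no energy, no distance and no bond order. Put yourself in the same seat and look at the reaction as drawn: `O=[c:8]1[o:7][c:4](-c2ccc(F)cc2)[n:5][n:6]1C1CC1>>O=[C:8]=[O:7].Fc1ccc([C:4]#[N+:5][N-:6]C2CC2)cc1`.

The step drawn here, read from left to right, is a loss of carbon dioxide from a 1,3,4-oxadiazol-2(3H)-one to a nitrile imine.

Read the left side with me. The ring has five atoms: C8, O7, C4, N5 and N6. C8 bears an exocyclic oxygen, C4 bears a fluorophenyl group, and N6 bears a cyclopropyl group. O7 links C8 to C4, and N5 links C4 to N6. Which bonds go? Two ring bonds break, C4-O7 and N6-C8. On the right side, C8 and O7 stand in carbon dioxide, while C4, N5 and N6 stand in the nitrile imine.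

What would you expect from the drawing alone? The forecaster reasoned that the nitrile imine would be a high-energy fragment beside the very stable carbon dioxide. It concluded that the step should be strongly uphill and that the transition state should be late, with both breaking bonds stretched. The forecaster expected that the ring would come apart only on heating well above ambient because it would have to give up delocalisation.

And which bond should stretch further? The forecaster reasoned that C4-O7 was an ester-type bond whose cleavage the aryl group on C4 would help. It judged N6-C8 to be an amide-like linkage with double-bond character from the nitrogen lone pair. The forecaster concluded that C4-O7 should be the more stretched of the two and that N6-C8 should be stretched less.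

Now open the calculation and take the items one at a time. Begin with the intact ring, where the optimised structure has C4-O7 at 1.36 Å at the reactant end of the path and N6-C8 at 1.37 Å. Move along the path to the saddle point and you find C4-O7 at 2.48 Å at the transition state. The forecast of 2.05 Å for C4-O7 came out 0.43 Å too short. What about the other breaking bond? The computed geometry holds N6-C8 at 1.68 Å. The forecast of 1.75 Å for N6-C8 came out 0.07 Å too long, which counts as a hit.

Lengths are one measure of that structure, and you have a second one. The charges are IAO charges and the bond orders are of Wiberg's kind, in the IAO basis, at B3LYP-D3(BJ)/def2-SVP. For the two breaking bonds you read C4-O7 with a bond order of 0.11 at the transition state and N6-C8 with a bond order of 0.60. Elsewhere in the ring you read C4-N5 with a bond order of 2.19, C8-O7 with a bond order of 1.59 and N5-N6 with a bond order of 1.27.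

How far has each breaking bond come? C4-O7 has made 90% of its change in bond order, while N6-C8 has made 49% of its change in bond order. The two breaking bonds have made 69% of their change in bond order on average, and the blind forecast that the transition state would be late holds: the saddle point is late.

What does the course of the path look like? The path runs in one stage, and along the path C4-O7 changes before N6-C8.

Turn now to the ring oxygen and the ring carbon beside it. For the oxygen you read O7 with a charge of -0.31 e at the reactant end of the path, then O7 with a charge of -0.53 e at the transition state. For the carbon you read C8 with a charge of 0.53 e at the reactant end of the path, then C8 with a charge of 0.58 e at the transition state.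

That leaves the energy, and you need its terms before any figure: unless something else is named, barriers are counted from the minimum at the reactant end of the path and given in electronic energy, in the gas phase, at ωB97M-V/def2-TZVP//B3LYP-D3(BJ)/def2-SVP. What does the whole step cost? The calculation gives a reaction energy of 47.4 kcal/mol between the minima at the two ends of the path, in electronic energy at ωB97M-V/def2-TZVP//B3LYP-D3(BJ)/def2-SVP in the gas phase.

And how high is the climb to the saddle point? The computed path has a 61.2 kcal/mol barrier above the minimum at the reactant end of the path, in electronic energy at ωB97M-V/def2-TZVP//B3LYP-D3(BJ)/def2-SVP in the gas phase. The blind forecast of 40.0 kcal/mol for the barrier in electronic energy above the minimum at the reactant end of the path at ωB97M-V/def2-TZVP//B3LYP-D3(BJ)/def2-SVP in the gas phase came out 21.2 kcal/mol too low.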